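Look at the reactant, `C/[N:6]=[C:3](\C)[O:1][c:8]1ccc(C=O)cc1`, and start with what stands on the reacting atoms. C3 carries a methyl group and has two other neighbours: N6, joined by a double bond, and O1, joined by a single bond. N6 carries a methyl group of its own. O1 links C3 to C8, a carbon of a benzene ring, and the ring position across from C8 bears an aldehyde group. Now look at the product, `C[C:3](=[O:1])[N:6](C)[c:8]1ccc(C=O)cc1`. What has happened? The ring has moved from O1 to N6. So C8-N6 forms and C8-O1 breaks in the same step, while O1-C3 rises to a double bond and C3-N6 drops to a single bond.

The saddle point of this step and the minima on both sides were optimised at B3LYP-D3(BJ)/def2-SVP. Every other level you meet here is a single point on those geometries. That leaves you with two questions. How high is the barrier at each level? And how far does each single point stand from the number at the geometry's own level?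

The level is B3LYP-D3(BJ)/def2-SVP in the gas phase and the energies are given in electronic energy, unless something else is named; a barrier is counted from the reactant at its lowest located minimum. What does the climb to the saddle point cost? The calculation gives a 36.2 kcal/mol barrier in electronic energy above the reactant at its lowest located minimum at B3LYP-D3(BJ)/def2-SVP in the gas phase. Your first single point yields a 33.5 kcal/mol barrier in electronic energy above the reactant at its lowest located minimum at PBE0-D3(BJ)/def2-TZVP//B3LYP-D3(BJ)/def2-SVP in the gas phase. The second comes to a 36.1 kcal/mol barrier in electronic energy above the reactant at its lowest located minimum at ωB97X-D/def2-SVP//B3LYP-D3(BJ)/def2-SVP in the gas phase. The third keeps that method, takes another basis set, and you have a 35.8 kcal/mol barrier in electronic energy above the reactant at its lowest located minimum at ωB97X-D/6-311+G(d,p)//B3LYP-D3(BJ)/def2-SVP in the gas phase.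

What about the step as a whole, from one side to the other? Here you find a -20.0 kcal/mol reaction energy in electronic energy between the separate, relaxed molecules of the two sides at B3LYP-D3(BJ)/def2-SVP in the gas phase. The first single point brings a -19.6 kcal/mol reaction energy in electronic energy between the separate, relaxed molecules of the two sides at PBE0-D3(BJ)/def2-TZVP//B3LYP-D3(BJ)/def2-SVP in the gas phase. The second brings a -21.3 kcal/mol reaction energy in electronic energy between the separate, relaxed molecules of the two sides at ωB97X-D/def2-SVP//B3LYP-D3(BJ)/def2-SVP in the gas phase. The third brings a -21.2 kcal/mol reaction energy in electronic energy between the separate, relaxed molecules of the two sides at ωB97X-D/6-311+G(d,p)//B3LYP-D3(BJ)/def2-SVP in the gas phase.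

Now go back to the barrier and take the second question, in the same order. For the first single point, set against B3LYP-D3(BJ)/def2-SVP, PBE0-D3(BJ)/def2-TZVP//B3LYP-D3(BJ)/def2-SVP lowers the barrier, counted from the reactant at its lowest located minimum, by 2.8 kcal/mol, both in electronic energy in the gas phase. For the second, set against B3LYP-D3(BJ)/def2-SVP, ωB97X-D/def2-SVP//B3LYP-D3(BJ)/def2-SVP moves the barrier, counted from the reactant at its lowest located minimum, by 0.2 kcal/mol, which counts as about the same, both in electronic energy in the gas phase. And for the third, set against B3LYP-D3(BJ)/def2-SVP, ωB97X-D/6-311+G(d,p)//B3LYP-D3(BJ)/def2-SVP moves the barrier, counted from the reactant at its lowest located minimum, by 0.4 kcal/mol, which counts as about the same, both in electronic energy in the gas phase.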